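A: Start from the drawing, `C[C:2]1(C)O[C:1](N)=[CH:3][C:7]1=[O:5]>>C[C:2]1(C)O[C:1]1(N)[CH:3]=[C:7]=[O:5]`. C1 carries the varied group, amino in one member and hydroxy in the other, `C[C:2]1(C)O[C:1](O)=[CH:3][C:7]1=[O:5]`. C1 is joined to the ring oxygen and double bonded to C3. C2 bears two methyl groups and sits between the ring oxygen and the ketone carbon C7.

B: Then the change sits on a reacting atom. Which bonds go?

A: C2-C7 breaks and C2-C1 forms. A three-membered ring with oxygen closes, and C3, C7 and O5 become a ketene. The reacting atoms make a ring of four at the saddle point.

B: What would one say from the structures alone?

A: The forecaster reasoned that the group on C1 is conjugated through C3 to the carbonyl group. It reasoned that amino, as the stronger donor, should stabilize its reactant more than hydroxy does. The forecaster argued that this conjugation would be given up on the way to the transition state, so that the extra stabilization would show up as added barrier. Nothing at the transition state was expected to repay the stronger donor.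

B: How are the energies counted?

A: One convention throughout: unless something else is named, an energy here is an electronic energy at ωB97M-V/def2-TZVP on geometries from B3LYP-D3(BJ)/def2-SVP in the gas phase, and a barrier is counted from the minimum at the reactant end of the path. On the two barriers: the blind forecast that the hydroxy member would have the lower barrier does not hold: the barrier in electronic energy above the minimum at the reactant end of the path at ωB97M-V/def2-TZVP//B3LYP-D3(BJ)/def2-SVP in the gas phase for the amino member, 77.8 kcal/mol, and that for the hydroxy member, 77.6 kcal/mol, are about the same.

B: And the gap itself?

A: The barrier in electronic energy above the minimum at the reactant end of the path at ωB97M-V/def2-TZVP//B3LYP-D3(BJ)/def2-SVP in the gas phase of the hydroxy member and that of the amino member lie 0.2 kcal/mol apart, which counts as about the same.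

B: Now the transition states. The bond to the substituted carbon, please.

A: Bond orders are Wiberg bond orders in the IAO basis and charges are IAO charges, at B3LYP-D3(BJ)/def2-SVP. On that bond, the two members are about the same in the C2-C1 distance and the charge on C7, all at the transition state.

B: The breaking bond?

A: There, C2-C7 at the transition state of the amino member, 2.28 Å, is longer than that bond at the transition state of the hydroxy member, 2.20 Å.

B: Where on the path do the saddle points lie?

A: The transition state of the amino member is late, and the transition state of the hydroxy member is central.

B: The charge on the carbon that bears the group?

A: The calculation gives a difference: the charge on C1 at the transition state of the amino member, 0.39 e, is more negative than that at the transition state of the hydroxy member, 0.48 e. On the migrating carbon, the charge on C2 at the transition state of the amino member, 0.08 e, is more negative than that at the transition state of the hydroxy member, 0.11 e.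

B: And where does the step end?

A: At the product minima, the reaction energy in electronic energy between the minima at the two ends of the path at ωB97M-V/def2-TZVP//B3LYP-D3(BJ)/def2-SVP in the gas phase for the hydroxy member, 40.2 kcal/mol, is lower than that for the amino member, 45.7 kcal/mol.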